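In `CC(=O)[C@@H]1[C@H](C(F)(F)F)[C@H:2]2[CH:1]=[CH:7][C@@H:5]1[C:3](=O)[O:6]2`, C2 carries the ring oxygen O6 and stands next to the carbon bearing the trifluoromethyl group, while C5 carries the carbonyl carbon C3 and stands next to the carbon bearing the acetyl group. C1 and C7 are joined by a double bond that links C2 to C5. The step to be examined is `CC(=O)[C@@H]1[C@H](C(F)(F)F)[C@H:2]2[CH:1]=[CH:7][C@@H:5]1[C:3](=O)[O:6]2>>O=[C:3]=[O:6].CC(=O)[C@@H]1[C@H](C(F)(F)F)[CH:2]=[CH:1][CH:7]=[CH:5]1`. As drawn, from left to right, this step is a retro-Diels-Alder loss of carbon dioxide from the bicyclic adduct of a 2-pyrone and an alkene. C5-C3 and C2-O6 break. O6-C3 rises to a double bond in carbon dioxide. In the ring, C5-C7 and C1-C2 rise to double bonds, and C7-C1 drops to a single bond.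

From the structures one would expect the step to be clearly downhill. The forecaster reasoned that stable linear carbon dioxide, relief of the bridged skeleton and a conjugated diene should supply the driving force. It also expected less gain than in strongly exothermic fragmentations because two single bonds would be traded for a new carbon-carbon pi bond and the extra pi bond of carbon dioxide. The forecaster thought that the acetyl and trifluoromethyl groups would slightly weaken the adjacent bonds and lower the barrier. The forecaster reasoned that this type of bridged lactone should react on moderate heating, and it expected a barrier in keeping with that.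

Barriers are counted from the minimum at the reactant end of the path; unless something else is named they are given in electronic energy, in the gas phase, at ωB97M-V/def2-TZVP//B3LYP-D3(BJ)/def2-SVP. The calculation gives a barrier in electronic energy above the minimum at the reactant end of the path at ωB97M-V/def2-TZVP//B3LYP-D3(BJ)/def2-SVP in the gas phase that comes to 42.3 kcal/mol. The blind forecast of 31.0 kcal/mol for the barrier in electronic energy above the minimum at the reactant end of the path at ωB97M-V/def2-TZVP//B3LYP-D3(BJ)/def2-SVP in the gas phase lies 11.3 kcal/mol under the calculated value.

The kinds of energy come next, beginning with a barrier in electronic energy with zero-point energy above the minimum at the reactant end of the path at ωB97M-V/def2-TZVP//B3LYP-D3(BJ)/def2-SVP in the gas phase that comes to 39.6 kcal/mol. Thermal terms then bring a barrier in enthalpy above the minimum at the reactant end of the path at ωB97M-V/def2-TZVP//B3LYP-D3(BJ)/def2-SVP in the gas phase that comes to 40.0 kcal/mol. The entropy term enters with a barrier in free energy (harmonic, 1 atm) above the minimum at the reactant end of the path at ωB97M-V/def2-TZVP//B3LYP-D3(BJ)/def2-SVP in the gas phase that comes to 38.8 kcal/mol. The treatment of low modes after Grimme gives each vibration an entropy between that of a harmonic oscillator and that of a free rotor, the closer to the rotor the softer the vibration, while zero-point energy and enthalpy stay harmonic. This treatment yields a barrier in free energy (low modes after Grimme, 1 atm) above the minimum at the reactant end of the path at ωB97M-V/def2-TZVP//B3LYP-D3(BJ)/def2-SVP in the gas phase that comes to 39.1 kcal/mol. A change of standard state brings a barrier in free energy (harmonic, 1 M) above the minimum at the reactant end of the path at ωB97M-V/def2-TZVP//B3LYP-D3(BJ)/def2-SVP in the gas phase that comes to 38.8 kcal/mol. With the Grimme treatment, the same change brings a barrier in free energy (low modes after Grimme, 1 M) above the minimum at the reactant end of the path at ωB97M-V/def2-TZVP//B3LYP-D3(BJ)/def2-SVP in the gas phase that comes to 39.1 kcal/mol.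

The level of theory is the next variable. On the geometries optimised at B3LYP-D3(BJ)/def2-SVP, the saddle point's and those of the minima on both sides, the barrier in electronic energy above the minimum at the reactant end of the path in the gas phase comes to 35.0 kcal/mol at B3LYP-D3(BJ)/def2-SVP, 34.9 kcal/mol at B3LYP/6-31G(d), 43.9 kcal/mol at M06-2X/6-31G(d), 39.9 kcal/mol at ωB97X-D/6-311+G(d,p) and 42.3 kcal/mol at ωB97M-V/def2-TZVP. Level by level, set against B3LYP-D3(BJ)/def2-SVP, B3LYP/6-31G(d)//B3LYP-D3(BJ)/def2-SVP moves the barrier, counted from the minimum at the reactant end of the path, by 0.1 kcal/mol, which counts as about the same, both in electronic energy in the gas phase. In the next comparison, set against B3LYP-D3(BJ)/def2-SVP, M06-2X/6-31G(d)//B3LYP-D3(BJ)/def2-SVP raises the barrier, counted from the minimum at the reactant end of the path, by 8.9 kcal/mol, both in electronic energy in the gas phase. In the last one, set against B3LYP-D3(BJ)/def2-SVP, ωB97X-D/6-311+G(d,p)//B3LYP-D3(BJ)/def2-SVP raises the barrier, counted from the minimum at the reactant end of the path, by 4.9 kcal/mol, both in electronic energy in the gas phase.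

Continuum solvent enters last: going from the gas phase to a conductor-like polarizable continuum model of acetonitrile at B3LYP-D3(BJ)/def2-SVP, in electronic energy, lowers the barrier, counted from the minimum at the reactant end of the path, by 1.4 kcal/mol. Alongside it, going from the gas phase to the SMD (solvation model based on density) continuum model of acetonitrile at B3LYP-D3(BJ)/def2-SVP, in electronic energy, lowers the barrier, counted from the minimum at the reactant end of the path, by 1.1 kcal/mol. For the other solvent, going from the gas phase to a conductor-like polarizable continuum model of toluene at B3LYP-D3(BJ)/def2-SVP, in electronic energy, moves the barrier, counted from the minimum at the reactant end of the path, by 0.6 kcal/mol, which counts as about the same. The second model of that solvent agrees in form: going from the gas phase to the SMD (solvation model based on density) continuum model of toluene at B3LYP-D3(BJ)/def2-SVP, in electronic energy, moves the barrier, counted from the minimum at the reactant end of the path, by 0.5 kcal/mol, which counts as about the same.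

The step closes with a reaction energy of -11.2 kcal/mol in electronic energy between the minima at the two ends of the path at ωB97M-V/def2-TZVP//B3LYP-D3(BJ)/def2-SVP in the gas phase. Its companion value is a reaction energy of -14.1 kcal/mol in electronic energy between the minima at the two ends of the path at B3LYP-D3(BJ)/def2-SVP in the gas phase. On the energy of the whole step, the blind forecast of -15.0 kcal/mol for the reaction energy in electronic energy between the minima at the two ends of the path at ωB97M-V/def2-TZVP//B3LYP-D3(BJ)/def2-SVP in the gas phase lies 3.8 kcal/mol under the calculated value.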